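Look at what is drawn, and start with the groups on the reacting atoms: `N=[C:8]=[C:5](N)[C:2](O)=[O:4]>>[H]/N=[C:8]1/[O:4][C:2](O)=[C:5]1N`. In this step, as in every member of its class, a carbon-oxygen bond forms, a carbon-carbon single bond becomes a double bond, a carbon-carbon double bond becomes a single bond and a carbon-oxygen double bond becomes a single bond; the members are steps that start from one molecule, all from a public data set and recomputed here. In the steps of one class the same bonds change and the same ones share an atom; the members have at most 8 non-hydrogen atoms.

What sits where in the starting molecule? You have a chain of three carbons, and C8 at its end carries two double bonds, one to C5 and one to a nitrogen that bears a hydrogen. C5, the middle carbon, carries an amino group and is joined by a single bond to C2. And C2? It is the carbon of a carboxylic acid group, with a hydroxyl group on it and a double bond to O4.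

Which atoms have to be joined? O4 and C8, which have no bond between them in the starting molecule. The new bond C8-O4 forms. C5-C8 drops to a single bond, C2-C5 rises to a double bond, and C2-O4 drops to a single bond. What do you get? A ring closed through C8, O4, C2 and C5, with a double bond between C2 and C5 inside it. C8 now bears O4, and its double bond to nitrogen lies outside the ring.

One level throughout, B3LYP-D3(BJ)/def2-SVP, gas phase, geometries and harmonic frequencies included; in this class one molecule passes through the saddle point; each barrier is taken from the minimum at the reactant end of the path. The energy that vibrations keep at absolute zero, the zero-point energy, differs between starting point and saddle point: that difference is added to the electronic barrier. With zero-point energy the barrier of this step reads 31.6 kcal/mol, in electronic energy 32.6 kcal/mol: they differ by the correction, -1.0 kcal/mol. The class is counted over 108 steps: their median correction is -0.9 kcal/mol, and four in five of them fall between -1.6 kcal/mol and -0.3 kcal/mol; the step told here lies inside that range. The rule to carry over: electronic barrier less 0.9 kcal/mol gives the barrier with zero-point energy, within 0.7 kcal/mol for at least four in five counted steps. The rule's answer for this step is 31.7 kcal/mol, the calculated barrier 31.6 kcal/mol; they part by 0.1 kcal/mol: inside the margin.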